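The groups at the reacting atoms can be read straight from the drawings of `C/[N+:4]([O-:6])=[CH:9]/C#N` and `[CH2:5]=[S:1]`, which end up as `C[N:4]1[O:6][CH2:5][S:1][C@H:9]1C#N`. As drawn, from left to right, this step is a 1,3-dipolar cycloaddition of a nitrone to a thiocarbonyl group. In the nitrone, N4 carries a methyl group and a formal positive charge, and O6 carries a formal negative charge. C9, double-bonded to N4, carries one hydrogen and a cyano group. The partner is thioformaldehyde: C5 is a methylene end with two hydrogens, double-bonded to S1, and S1 carries nothing else. The product is a neutral ring of five atoms, running N4, O6, C5, S1, C9. Two bonds are new on the product side: C9-S1 and O6-C5. C9-N4 drops to a single bond, and S1-C5 drops to a single bond. The formal charges on N4 and O6 are gone. C9 is a stereocentre in the product, drawn with one configuration. A reaction energy is the difference between the separate, relaxed molecules of the two sides; the energies are electronic, in the gas phase; both levels are run on one set of geometries, from B3LYP-D3(BJ)/def2-SVP. This step's reaction energy reads -20.7 kcal/mol at B3LYP/def2-SVP and -27.1 kcal/mol at B3LYP-D3(BJ)/def2-SVP; that is a shift of -6.4 kcal/mol. Within the class, over 40 counted steps, the shift has its median at -7.9 kcal/mol; -9.8 kcal/mol to -6.5 kcal/mol holds eight of ten; among those counted, this step lies over that span. With a further step of this class in hand, the estimate of the reaction energy at B3LYP-D3(BJ)/def2-SVP is the value at B3LYP/def2-SVP less 7.9 kcal/mol, usually to within 1.9 kcal/mol, that span's farthest reach from its median; that margin is on the change of level alone. Applied to this step, the rule turns -20.7 kcal/mol into -28.6 kcal/mol (less 7.9 kcal/mol); the calculation at B3LYP-D3(BJ)/def2-SVP has -27.1 kcal/mol, 1.5 kcal/mol away, inside the margin; a step beyond the span's end nearer the median can still lie inside the margin, which is the span's longer side.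

How often such an estimate holds was counted on some computed cases of the class; for further cases it may hold less often.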